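`C[C:7]#[N+:1][CH-:3][C:6](Oc1ccccc1)=[CH2:8]>>C[C:7]1=[N:1][CH:3]=[C:6](Oc2ccccc2)[CH2:8]1`

`C[C:7]#[N+:1][CH-:3][C:6](C1CCCC1)=[CH2:8]>>C[C:7]1=[N:1][CH:3]=[C:6](C2CCCC2)[CH2:8]1`

One class holds both reactions shown: taken from left to right as drawn, either one is a 1,5-electrocyclisation of a C-vinyl nitrile ylide.

In both reactions the same five atoms are involved: C7, N1, C3, C6 and C8, an open chain in that order on the left-hand side. The left-hand side of the phenoxy member and of the cyclopentyl member is one molecule, with a positive formal charge on N1 and a negative formal charge on C3. The right-hand side of each is one neutral molecule, in which those five atoms form a five-membered ring. The right-hand side has one bond that the left-hand side lacks, C7-C8, which closes the ring. No link between two atoms is gone. C7-N1 is triple on the left-hand side and double on the right-hand side. C6-C8 is double on the left-hand side and single on the right-hand side, and C3-C6 is single on the left-hand side and double on the right-hand side. The one group that is changed is the substituent on C6: a phenoxy group, bonded through its oxygen, in the phenoxy member, and a cyclopentyl group, bonded through a ring carbon, in the cyclopentyl member. On each side that group stands directly on C6, an atom whose bonds change.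

A difference of 1.0 kcal/mol or less is too close to call; above that, the lower reaction energy is the more negative or less positive one; one definition serves both members: right-hand side less left-hand side, taken between the reactant and the product, each at its lowest located minimum; the same structures, optimised at B3LYP-D3(BJ)/def2-SVP, are used for both kinds of energy, and the harmonic frequencies come from that level; what is compared throughout is the reaction energy at B3LYP-D3(BJ)/def2-SVP in the gas phase; each free energy is that of ideal gases at 1 atm and 298.15 K. In electronic energy, -38.9 kcal/mol is computed as the reaction energy of the phenoxy member, -41.0 kcal/mol as that of the cyclopentyl member; the cyclopentyl member's reaction energy is the lower of the two, by 2.1 kcal/mol. The phenoxy member has a reaction energy of -34.8 kcal/mol in free energy, the cyclopentyl member one of -38.9 kcal/mol; the two differ by 4.1 kcal/mol, with the cyclopentyl member the lower. On paper, the cyclopentyl member's reaction forwards and the phenoxy member's backwards add up to an exchange, whose energy is the cyclopentyl member's reaction energy less the phenoxy member's. Between electronic energy and free energy the shifts in reaction energy are +4.1 kcal/mol for the phenoxy member, +2.1 kcal/mol for the cyclopentyl member; the difference reads -2.1 kcal/mol in electronic energy and -4.1 kcal/mol in free energy and so changes by 2.0 kcal/mol. The count for this class covers 112 pairs built from 98 reactions: a pair's difference changes by a median of 0.6 kcal/mol, against 3.9 kcal/mol for a reaction energy alone, both as sizes; in eight pairs out of ten the change is 1.1 kcal/mol or less; a lower member can be named in electronic energy in 81 pairs: in free energy the same member is lower in 78, the other in none, and the call is too close in 3; this pair was itself counted. If the pair is a new one of this class, take the difference as it stands in electronic energy and use that value in free energy: eight pairs out of ten stay within 1.1 kcal/mol; in 78 of the 81 ranked pairs the lower member stays the same; single reaction energies are shifted at least twice as much, 3.9 kcal/mol against 0.6 kcal/mol in the median; the 1.1 kcal/mol reflects how the differences scatter, not how accurate the harmonic treatment is. In this pair the difference changes by 2.0 kcal/mol, outside the rule's 1.1 kcal/mol; the cyclopentyl member stays the lower member, in electronic energy and in free energy.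

How often such an estimate holds was counted on some computed cases of the class; for further cases it may hold less often.

The electronic reaction energies are better taken from ωB97M-V/def2-TZVP, which on the same geometries gives -47.1 kcal/mol for the phenoxy member and -49.9 kcal/mol for the cyclopentyl member.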